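The forecaster in this case had the structures, the bonds that change, the level, the medium and the question before it, and it had no number from any calculation. Drawn with labels, the reaction is `c1c(ccc(Cc2c(C(F)(F)F)n[nH][c:5]2[O-:9])c1)OC.[Br:7][CH2:2]C=C>>C=C[CH2:2][O:9][c:5]1c(Cc2ccc(cc2)OC)c(n[nH]1)C(F)(F)F.[Br-:7]`. The drawing shows a halide displacement at carbon by an aryloxide. The anionic oxygen O9 is bonded to C5 of the substrate, and C2 of the allyl bromide carries Br7. As drawn, O9-C2 forms and C2-Br7 breaks. The product has O9 bonded to C2, and bromide appears as a separate ion.

The forecaster reasoned that the vinyl group beside C2 should help at the saddle point. It reasoned that bromide should be a good leaving group and that the methylene carbon should be open to attack. The forecaster judged that the oxygen anion was a stabilized, weakly basic nucleophile. It reasoned that density from O9 would spread into the ring and toward the ring nitrogens, and that the trifluoromethyl group would withdraw further density. The forecaster argued that much of this delocalization would have to be given up as O9 bonded. It expected a barrier higher than for a localized alkoxide. The forecaster inferred that a weak nucleophile should give a fairly central transition state. It expected C2-Br7 to be stretched beyond its reactant length, and it expected O9-C2 to remain well longer than in the product.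

A neural network potential named OrbMol v2 gave both geometries and energies. Counting starts at the complex of both partners, with gas-phase electronic energy, save where noted. For this displacement the calculation arrives at a barrier that comes to 13.5 kcal/mol. The blind forecast of 12.5 kcal/mol for the barrier was 1.0 kcal/mol too low. The path began from a single starting conformer.

GFN2-xTB yielded the Wiberg bond orders and the charges. The computed structure shows O9-C2 with a bond order of 0.27 in the transition structure, C2-Br7 with a bond order of 0.46 and C5-O9 with a bond order of 1.33.

The carbon-bromine bond comes next. The reactant has C2-Br7 at 1.98 Å at the path's start, beside C2-Br7 at 2.50 Å at the saddle. The guess of 2.35 Å for C2-Br7 proved 0.15 Å too short. For the carbon-oxygen bond, the product has O9-C2 of length 1.45 Å at the path's end, beside O9-C2 of length 2.07 Å in the transition state. The guess of 2.02 Å for O9-C2 lay 0.05 Å too short. The potential aims to copy ωB97M-V in def2-TZVPD.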